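`C[S:8]c1ccoc1.Clc1ccc([C:5](=[O:6])[O:4][OH:2])cc1`

On the left, S8 carries a methyl group and a furan ring, joined at a ring carbon that is not next to the ring oxygen. In the partner, the carbonyl carbon C5 has O6 as its double-bonded oxygen. C5 also holds a para-chlorophenyl ring and O4, and O4 is tied to O2, which bears H2. The reaction as drawn is `C[S:8]c1ccoc1.Clc1ccc([C:5](=[O:6])[O:4][OH:2])cc1>>C[S@:8](c1ccoc1)=[O:2].Clc1ccc([C:5]([OH:6])=[O:4])cc1`.

As drawn, from left to right, this step is an oxidation of a sulfide or thiophene at sulfur by a peracid.

Comparing the two sides, S8-O2 forms and O2-O4 breaks, so O2 passes to sulfur. H2 moves too: O2-H2 breaks and H2-O6 forms. C5-O6 drops to a single bond, and O4-C5 rises to a double bond.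

Anyone planning this step asks how high its barrier is. Which kind of energy is meant, and counted from which point? Energies are given in electronic energy at ωB97M-V/def2-TZVP//B3LYP-D3(BJ)/def2-SVP in the gas phase, unless something else is named, and a barrier is counted from the separated molecules. Read that way, the step has a barrier in electronic energy above the separated molecules at ωB97M-V/def2-TZVP//B3LYP-D3(BJ)/def2-SVP in the gas phase that comes to 13.8 kcal/mol.

Now the vibrations enter. The first correction brings a barrier in electronic energy with zero-point energy above the separated molecules at ωB97M-V/def2-TZVP//B3LYP-D3(BJ)/def2-SVP in the gas phase that comes to 13.4 kcal/mol. Next comes a barrier in enthalpy above the separated molecules at ωB97M-V/def2-TZVP//B3LYP-D3(BJ)/def2-SVP in the gas phase that comes to 13.6 kcal/mol. The calculation then arrives at a barrier in free energy (harmonic, 1 atm) above the separated molecules at ωB97M-V/def2-TZVP//B3LYP-D3(BJ)/def2-SVP in the gas phase that comes to 24.3 kcal/mol.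

The soft vibrations can be handled another way. In the treatment after Grimme, each vibration's entropy lies between that of a harmonic oscillator and that of a free rotor, the softer the vibration the closer to the rotor, while zero-point energy and enthalpy stay harmonic. That treatment gives a barrier in free energy (low modes after Grimme, 1 atm) above the separated molecules at ωB97M-V/def2-TZVP//B3LYP-D3(BJ)/def2-SVP in the gas phase that comes to 26.4 kcal/mol.

The standard state is the remaining choice among the kinds of energy. The harmonic treatment then gives a barrier in free energy (harmonic, 1 M) above the separated molecules at ωB97M-V/def2-TZVP//B3LYP-D3(BJ)/def2-SVP in the gas phase that comes to 22.4 kcal/mol. The treatment after Grimme gives a barrier in free energy (low modes after Grimme, 1 M) above the separated molecules at ωB97M-V/def2-TZVP//B3LYP-D3(BJ)/def2-SVP in the gas phase that comes to 24.5 kcal/mol.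

From where is the climb counted? The same saddle point also has a barrier in electronic energy above the complex of the two partners at ωB97M-V/def2-TZVP//B3LYP-D3(BJ)/def2-SVP in the gas phase that comes to 18.7 kcal/mol. The treatment after Grimme gives a barrier in free energy (low modes after Grimme, 1 atm) above the complex of the two partners at ωB97M-V/def2-TZVP//B3LYP-D3(BJ)/def2-SVP in the gas phase that comes to 19.2 kcal/mol. Counted from the complex of the two partners the barrier in electronic energy at B3LYP-D3(BJ)/def2-SVP in the gas phase is 8.1 kcal/mol higher than counted from the separated molecules. Keep basis-set superposition in mind: with a double-zeta basis, partners that sit close use each other's basis functions, so the complex and the saddle point both come out a few kcal/mol too low relative to the separated molecules.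

Where does the step lead? The path shows a reaction energy in electronic energy between the minima at the two ends of the path at B3LYP-D3(BJ)/def2-SVP in the gas phase that comes to -43.0 kcal/mol. It also shows a reaction energy in electronic energy between the minima at the two ends of the path at ωB97M-V/def2-TZVP//B3LYP-D3(BJ)/def2-SVP in the gas phase that comes to -53.0 kcal/mol.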